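In `C[C:1]1=[CH:4][C:9](=O)[C@:5]1(C)C(F)(F)F>>C/[C:1]([CH:4]=[C:9]=O)=[C:5](\C)C(F)(F)F` the bond to be broken is C9-C5, and the bonds C9-C4, C1-C5 and C4-C1 are the ones whose order has to change. The step drawn here, read from left to right, is an electrocyclic ring opening of a cyclobutenone to a vinylketene.

The reactant, `C[C:1]1=[CH:4][C:9](=O)[C@:5]1(C)C(F)(F)F`, has a four-membered ring made of carbon alone. Its ring atoms run C1, C4, C9, C5 and back to C1, with a double bond between C1 and C4 and a carbonyl oxygen on C9. C1 carries a methyl group and C4 a hydrogen. C5 is the one saturated ring atom: beside its two ring bonds it bears a methyl group and a trifluoromethyl group, and it is a stereocentre, drawn with one definite configuration.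

The ring is lost when C9-C5 breaks, the bond between the carbonyl carbon and the stereocentre. C9-C4 rises to a double bond, C1-C5 rises to a double bond, and C4-C1 drops to a single bond. No bond has to be made between atoms that start apart: each bond that gains order joins atoms already bonded in the reactant.

The product, `C/[C:1]([CH:4]=[C:9]=O)=[C:5](\C)C(F)(F)F`, is an open chain. C9 now bears C4 and the oxygen alone, with a double bond to each. C5 is a stereocentre no longer: it is an alkene carbon with its methyl and trifluoromethyl groups. As drawn, the two methyl groups stand on the same side of C1-C5, and the arm through C4 shares the opposite side with the trifluoromethyl group.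

Geometries from B3LYP-D3(BJ)/def2-SVP; on them electronic energies in the gas phase, barriers from the reactant at its lowest located minimum. Between B3LYP/def2-SVP and B3LYP-D3(BJ)/def2-SVP this step's barrier moves by -0.3 kcal/mol: from 27.8 kcal/mol to 27.5 kcal/mol. Eight of ten of the 578 steps of its class computed alike show a move between -1.3 kcal/mol and +0.1 kcal/mol, with a median of -0.5 kcal/mol: this step lies inside that span. Between B3LYP/def2-SVP and B3LYP-D3(BJ)/def2-SVP the class's median move is small, -0.5 kcal/mol: on a next step of this class computed alike it is the allowance that counts: 0.8 kcal/mol around the barrier at B3LYP/def2-SVP with the median added, as in eight of ten or more of these steps. For this step too the sum came within the allowance: 27.3 kcal/mol, 0.2 kcal/mol from its barrier at B3LYP-D3(BJ)/def2-SVP.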